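Bonds to make and break, read off `Fc1cc(F)cc(-c2cc[c:8]([N+:6]#[C-:5])cc2)c1>>Fc1cc(F)cc(-c2cc[c:8]([C:5]#[N:6])cc2)c1`: C8-C5 forms, C8-N6 breaks. As drawn, from left to right, this step is a rearrangement of an isocyanide to a nitrile.

The reactant is a biphenyl: two benzene rings joined by a single carbon-carbon bond. One ring carries two fluorine atoms, each meta to that ring-to-ring bond, and a hydrogen on each of its other three free ring carbons. The second ring has four ring hydrogens and one further substituent, para to the ring-to-ring bond. That substituent is the reacting group.

C8 is the ring carbon that bears it. As drawn, C8 has two ring carbon neighbours plus N6, and no hydrogen. N6 has two partners, C8 through a single bond and C5 through a triple bond, and it carries a formal positive charge. C5 is the terminal atom of the group: N6 is its one bonded partner, and it carries a formal negative charge. So the chain reads C8, N6, C5, with nitrogen in the middle and carbon at the end.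

The change is confined to those three atoms. The fluorines, the ring hydrogens and the ring-to-ring bond are drawn the same on both sides, and a triple bond joins C5 and N6 on both sides as well.

In the product, C8 bears C5 through the new bond, C5 bears C8 and N6, N6 is the terminal atom, and neither atom of the group carries a formal charge.

Both barriers count from the reactant at its lowest located minimum, at B3LYP-D3(BJ)/def2-SVP in the gas phase, with geometries and harmonic frequencies of that level; in this class one molecule passes through the saddle point. Zero-point energy is what a molecule's vibrations keep at absolute zero; a barrier takes in its change from starting point to saddle point. This reaction's barrier: 42.1 kcal/mol in electronic energy, 40.4 kcal/mol with zero-point energy; the correction is -1.7 kcal/mol. 192 reactions of the class are counted: their median correction is -1.6 kcal/mol, and four of five run from -1.8 kcal/mol to -1.6 kcal/mol. Taking 1.6 kcal/mol off the electronic barrier of each of these reactions gave the one with zero-point energy to within 0.2 kcal/mol in at least four cases in five: the margin to keep. What the median correction gives here, 40.5 kcal/mol, misses the computed 40.4 kcal/mol by 0.1 kcal/mol: inside the margin.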